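Same two starting structures on both paths, and the same kind of ring at the end. What differs is which end of one molecule meets which end of the other. The partners are the diazo ester `COC(=O)[C:2](C)=[N+:5]=[N-:1]` and the terminal alkyne `CC(=O)OCC[C:9]#[CH:6]`.

Reading the atoms off first. C2 carries the methyl group and the methyl ester group and is double-bonded to N5, the middle nitrogen, which bears the formal plus charge. N1 is the terminal nitrogen and bears the formal minus charge. In the alkyne, C6 is the end carbon with its hydrogen, and C9 is the inner carbon, carrying the two-methylene chain that ends in the acetate group.

The substituted carbon at carbon path is `COC(=O)[C:2](C)=[N+:5]=[N-:1].CC(=O)OCC[C:9]#[CH:6]>>COC(=O)[C@:2]1(C)[N:5]=[N:1][CH:6]=[C:9]1CCOC(C)=O`. Here C2-C9 forms and N1-C6 forms. The chain-bearing C9 ends up bonded to C2, and the hydrogen-bearing C6 is bonded to N1.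

The substituted carbon at nitrogen path is `COC(=O)[C:2](C)=[N+:5]=[N-:1].CC(=O)OCC[C:9]#[CH:6]>>COC(=O)[C@@:2]1(C)[N:5]=[N:1][C:9](CCOC(C)=O)=[CH:6]1`. The pairing is swapped: C2-C6 forms and N1-C9 forms. Now the chain-bearing C9 is bonded to N1, and the hydrogen-bearing C6 is bonded to C2.

As drawn, each product is a five-membered ring of C2, N5, N1, C6 and C9, with the formal charges gone. C2-N5 drops to a single bond in both drawings, and the triple bond between C6 and C9 is drawn double. C2 ends as a ring carbon with four different neighbours on either path. No bond to hydrogen is made or broken.

One convention to keep at hand: bond orders are Wiberg bond orders in the IAO basis, at B3LYP-D3(BJ)/def2-SVP.

Open questions for these notes. How long are the new bonds at each saddle point, and how far have they come? How evenly do the two new bonds of each path advance? Which of the two paths has the lower barrier, and by how much?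

Both saddle points are s-trans at the ester carbonyl on C2, with the reacting atoms in a ring of five.

Follow the C2-C9 pairing to its saddle point, which has 2.31 Å for C2-C9 and 2.16 Å for N1-C6 at the transition state of the substituted carbon at carbon path. In that structure, the two forming bonds have made 29% of their change in bond order on average. For the balance between these bonds, at the transition state of the substituted carbon at carbon path, N1-C6 and C2-C9 are about equally far along.

Now the C2-C6 pairing: the computed saddle point has 2.21 Å for C2-C6 and 2.27 Å for N1-C9 at the transition state of the substituted carbon at nitrogen path. Here the two forming bonds have made 28% of their change in bond order on average.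

Where do the two saddle points sit along their paths? In the calculation, the transition state is early in both paths.

Now the energies. The setting, unless another is named: electronic energy, ωB97M-V/def2-TZVP//B3LYP-D3(BJ)/def2-SVP, the gas phase, with a barrier measured from the separated molecules.

Set side by side, going from the substituted carbon at nitrogen path to the substituted carbon at carbon path raises the barrier in electronic energy above the separated molecules at ωB97M-V/def2-TZVP//B3LYP-D3(BJ)/def2-SVP in the gas phase by 1.6 kcal/mol, from 15.9 kcal/mol to 17.5 kcal/mol. The verdict: the substituted carbon at nitrogen path is favoured over the substituted carbon at carbon path, of the paths computed.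

What sets the two transition states apart? Start with overall progress: the mean share of their change in bond order that the two forming bonds have made at the transition state of the substituted carbon at nitrogen path, 28%, and that at the transition state of the substituted carbon at carbon path, 29%, are about the same.

And how evenly do the forming bonds advance on each path? For that measure, the synchronicity at the transition state of the substituted carbon at carbon path, 0.98, is larger than that at the transition state of the substituted carbon at nitrogen path, 0.90.

What about the two products? Here the reaction energy in electronic energy between the separate, relaxed molecules of the two sides at ωB97M-V/def2-TZVP//B3LYP-D3(BJ)/def2-SVP in the gas phase on the substituted carbon at nitrogen path, -51.4 kcal/mol, and that on the substituted carbon at carbon path, -51.5 kcal/mol, are about the same.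

One further pair of barriers to keep beside the gap: the barrier in electronic energy above the separated molecules at B3LYP-D3(BJ)/def2-SVP in the gas phase on the substituted carbon at carbon path, 12.0 kcal/mol, is higher than that on the substituted carbon at nitrogen path, 10.9 kcal/mol.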